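`C=C[N:6]=[N+:2]=[N-:7].Fc1cccc([C:3]#[CH:5])c1>>C=C[n:6]1[n:2][n:7][c:3](-c2cccc(F)c2)[cH:5]1`

`C[N:6]=[N+:2]=[N-:7].Fc1cccc([C:3]#[CH:5])c1>>C[n:6]1[n:2][n:7][c:3](-c2cccc(F)c2)[cH:5]1`

One class holds both reactions shown: taken from left to right as drawn, either one is a 1,3-dipolar cycloaddition of an azide to an alkyne.

The vinyl member has a vinyl group on N6 and the methyl member has a methyl group there; that is the one change between the two reactions. On the left of each reaction stand two molecules. One is the azide, a chain of the three nitrogens N6, N2 and N7, with a plus charge drawn on N2 and a minus charge on N7. The other is the alkyne, whose C5 carries a hydrogen and whose C3 carries a benzene ring with a fluorine meta to the alkyne. On the right of each reaction stands one molecule, with a five-membered triazole ring made of N6, N2, N7, C3 and C5. The right-hand side has two bonds that the left-hand side lacks: N6-C5 and N7-C3. The carbon-carbon triple bond of the alkyne is gone, and so are the two drawn charges. The changed group stands directly on N6 on both sides: on the end nitrogen of the azide on the left, on a ring nitrogen on the right. N6 is an atom whose bonds change: it takes the new bond to C5.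

The four numbers rest on the structures optimised at B3LYP-D3(BJ)/def2-SVP; gas phase and electronic energy are common to the four reaction energies; which member has the lower, that is the more negative, reaction energy is said only for differences above 1.0 kcal/mol; a reaction energy is, for both members, the difference between the separate, relaxed molecules of the two sides, left-hand side subtracted from right-hand side.

The vinyl member has a reaction energy of -73.2 kcal/mol at B3LYP-D3(BJ)/def2-SVP, the methyl member one of -76.4 kcal/mol; the two differ by 3.2 kcal/mol, with the methyl member the lower.

At ωB97M-V/def2-TZVP the reaction energy of the vinyl member is -73.2 kcal/mol and that of the methyl member -76.4 kcal/mol; the difference comes to 3.2 kcal/mol, and the lower value belongs to the methyl member.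

The difference, the methyl member's reaction energy less the vinyl member's, is itself a reaction energy: that of a formal exchange, the methyl member's reaction run forwards and the vinyl member's run backwards.

As the level changes, the vinyl member's reaction energy shifts by 0.0 kcal/mol, the methyl member's by 0.0 kcal/mol; the difference is -3.2 kcal/mol both times: unchanged to the tenth.

For 420 pairs from 327 reactions of the class, one reaction energy shifts by 0.6 kcal/mol and a pair's difference by 0.4 kcal/mol (median sizes); in eight pairs out of ten the difference changes by 0.8 kcal/mol at most; ranking is possible at B3LYP-D3(BJ)/def2-SVP for 264 pairs: at ωB97M-V/def2-TZVP the ranking comes out the same in 237, opposite in none, too close to call in 27; this pair is part of that count.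

In the case of one more pair from this class, the difference at B3LYP-D3(BJ)/def2-SVP serves as the estimate at ωB97M-V/def2-TZVP, to within 0.8 kcal/mol eight times out of ten; of the 264 ranked pairs the ranking survives in 237; the 0.4 kcal/mol of a difference compares with 0.6 kcal/mol for a reaction energy on its own: larger, though not double; agreement between the two settings is counted; the accuracy of either level is a separate matter.

The rule holds exactly here: the difference is the same to the tenth at both settings; and the methyl member keeps the lower reaction energy from B3LYP-D3(BJ)/def2-SVP to ωB97M-V/def2-TZVP.

How often such an estimate holds was counted on some computed cases of the class; for further cases it may hold less often.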